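Take `[H]/N=[C:8](/[O:1]C)[O:4][C:3]#[N:6]` and keep your eye on C8, the carbon where everything starts. With labels on the reacting atoms you have `[H]/N=[C:8](\[O:4][C:3]#N)[O:1]C`. Both paths you are about to follow begin from this one structure, and they share a good deal. C8 carries a methoxy group through O1, and it carries O4, which in turn holds the cyano group through C3. The nitrogen on C8, with its hydrogen, stays on C8 throughout. On each path C8-O1 breaks, O4-C3 breaks, and C8-O4 rises to a double bond. That gives the two paths one common product, `N=C=O`.

Where, then, is the fork? Think about the methoxy group as it leaves C8 and the cyano group as it leaves O4: these two fragments must join, and the cyano group offers two ends. On path 2, O1-C3 forms, with the oxygen going to the cyano carbon. The whole step is `[H]/N=[C:8](\[O:4][C:3]#N)[O:1]C>>C[O:1][C:3]#N.N=[C:8]=[O:4]`, and its second product is `C[O:1][C:3]#N`. On path 1, O1-N6 forms, with the oxygen going to the cyano nitrogen. That step is `[H]/N=[C:8](\[O:4][C:3]#[N:6])[O:1]C>>C[O:1][N+:6]#[C-:3].N=[C:8]=[O:4]`, and its second product is `[C-]#[N+]OC`.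

What is open? How far has each changing bond come at each transition state, and how high is each barrier? Before you answer, a word on terms: the bond orders are of Wiberg's kind, in the IAO basis and the charges are IAO charges, at B3LYP-D3(BJ)/def2-SVP.

Begin with path 2, where the reacting atoms at the transition state form a ring of four atoms: O1, C3, O4 and C8. The optimised structure has lengths of 1.49 Å for O1-C3 and 1.69 Å for O4-C3 and 1.52 Å for C8-O1 at the transition state of path 2. Now set the bonds side by side. Looking at the new bond and the old bond on C3, O4-C3 at the transition state of path 2, 1.69 Å, is longer than O1-C3, 1.49 Å. Looking at the two bonds on their way out, C8-O1 at the transition state of path 2, 1.52 Å, is shorter than O4-C3, 1.69 Å. Where does that saddle point stand along the path? The transition state of path 2 is central.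

Ask the same of path 1. Its saddle point has lengths of 1.42 Å for O1-N6 and 1.79 Å for O4-C3 and 1.68 Å for C8-O1 at the transition state of path 1. How do the three bonds stand against one another? At the transition state of path 1, O1-N6 is further along than O4-C3, and O1-N6 is further along than C8-O1 at the transition state of path 1. And the two bonds that break? C8-O1 and O4-C3 are about equally far along at the transition state of path 1. Its position on the path? The transition state of path 1 is late.

You have the geometries, and now you need the energies. Barriers are counted from the minimum at the reactant end of the path; unless something else is named they are given in electronic energy, in the gas phase, at ωB97M-V/def2-TZVP//B3LYP-D3(BJ)/def2-SVP. From the one starting structure, going from path 1 to path 2 lowers the barrier in electronic energy above the minimum at the reactant end of the path at ωB97M-V/def2-TZVP//B3LYP-D3(BJ)/def2-SVP in the gas phase by 32.2 kcal/mol, from 90.0 kcal/mol to 57.8 kcal/mol. With both barriers in front of you, path 2 is favoured over path 1, of the paths computed. For comparison, path 1 has a barrier on path 1 of 91.2 kcal/mol in electronic energy above the minimum at the reactant end of the path at B3LYP-D3(BJ)/def2-SVP in the gas phase. Path 2 has a barrier on path 2 of 58.3 kcal/mol in electronic energy above the minimum at the reactant end of the path at B3LYP-D3(BJ)/def2-SVP in the gas phase. And what of the two ends of each path? In the calculation, the reaction energy in electronic energy between the minima at the two ends of the path at ωB97M-V/def2-TZVP//B3LYP-D3(BJ)/def2-SVP in the gas phase on path 1, 50.4 kcal/mol, is higher than that on path 2, -5.2 kcal/mol.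

What sets the two transition states apart? Take the bonds that the paths have in common, one at a time. For the bond to the cyano carbon, O4-C3 at the transition state of path 1, 1.79 Å, is longer than that bond at the transition state of path 2, 1.69 Å. For the bond to the methoxy oxygen, C8-O1 at the transition state of path 1, 1.68 Å, is longer than that bond at the transition state of path 2, 1.52 Å.

Now turn to the charges, atom by atom, and look at the carbon that the cyano group brings along. Here the charge on C3 at the transition state of path 2, 0.28 e, is more positive than that at the transition state of path 1, -0.01 e. What about the central carbon? The charge on C8 at the transition state of path 1, 0.49 e, and that at the transition state of path 2, 0.51 e, are about the same. At the methoxy oxygen, the charge on O1 at the transition state of path 2, -0.17 e, is more negative than that at the transition state of path 1, -0.11 e. That leaves one oxygen, and for O4, the charge on O4 at the transition state of path 1, -0.33 e, is more positive than that at the transition state of path 2, -0.38 e.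

Does the barrier go along with the charge on O4 in this pair?

In this pair the lower barrier in electronic energy above the minimum at the reactant end of the path at ωB97M-V/def2-TZVP//B3LYP-D3(BJ)/def2-SVP in the gas phase goes with the more negative charge on O4 at the transition state.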